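The bonds to be made and broken are read from `CC(=O)O/[CH:7]=[CH:3]/[C:2](C)=[CH2:8].N#C[C:1]#[CH:4]>>CC(=O)O[C@H:7]1[CH:3]=[C:2](C)[CH2:8][C:1](C#N)=[CH:4]1`: C8-C1 and C7-C4 form, and none breaks. The step drawn here, read from left to right, is a Diels-Alder reaction with an alkyne as the dienophile. The diene `[CH2:8]=[C:2](C)/[CH:3]=[CH:7]/OC(C)=O` is a chain of four carbon atoms, C7, C3, C2 and C8, with the double bonds C3-C7 and C8-C2 joined through the single bond C2-C3. C7 carries one hydrogen and the oxygen of an acetoxy group, and C3 carries one hydrogen; across C3-C7 the acetoxy oxygen and C2 are drawn trans. C2 bears a methyl group, and C8 is a methylene end with two hydrogens. The dienophile `[CH:4]#[C:1]C#N` is cyanoacetylene: its triple bond C1-C4 has a cyano group on C1 and a hydrogen on C4. The methylene end C8 of the diene is joined to the cyano-bearing carbon C1, and the acetoxy-bearing carbon C7 is joined to the hydrogen-bearing carbon C4. In the same step, C3-C7 and C8-C2 each drop to a single bond, C2-C3 rises to a double bond, and C1-C4 drops to a double bond. At the saddle point the reacting atoms form a ring of six atoms. The product `CC(=O)O[C@H:7]1[CH:3]=[C:2](C)[CH2:8][C:1](C#N)=[CH:4]1` contains a new six-membered carbocycle with the ring double bonds C2-C3 and C1-C4. In it, C7 is a stereocentre bearing the acetoxy group and one hydrogen, and C8 is a ring methylene between C2 and C1. On geometries from B3LYP-D3(BJ)/def2-SVP throughout: electronic energies in the gas phase, with barriers from the separated molecules. This step's barrier is 19.2 kcal/mol at M06-2X/def2-TZVP and 19.3 kcal/mol at ωB97M-V/def2-TZVP: it moves by +0.1 kcal/mol. Of its class 78 steps are computed alike: for them that move has a median of +0.1 kcal/mol, and eight of ten lie between -0.5 kcal/mol and +0.7 kcal/mol: this step lies inside that span. The class's median move, +0.1 kcal/mol, is small: what counts on a next step of this class computed alike is the allowance: the barrier at M06-2X/def2-TZVP with the median added came within 0.6 kcal/mol of the barrier at ωB97M-V/def2-TZVP in eight of ten or more of these steps. For this step the sum is 19.3 kcal/mol and the barrier at ωB97M-V/def2-TZVP 19.3 kcal/mol: 0.0 kcal/mol apart, within the allowance; taken as it is, the barrier at M06-2X/def2-TZVP misses that at ωB97M-V/def2-TZVP by 0.1 kcal/mol; this step is itself among the 78 steps counted.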